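`FC(F)c1ccc[n:5][c:8]1[N:2]=[N+:1]=[N-:7]`

On the left, C8 of a pyridine ring carries an azido group through N2, with N1 in the middle of the three-nitrogen chain and N7 at its free end; the ring nitrogen N5 stands on one side of C8, and the ring carbon on the other side of C8 bears a difluoromethyl group: `FC(F)c1ccc[n:5][c:8]1[N:2]=[N+:1]=[N-:7]>>FC(F)c1ccc[n:5]2[n:7][n:1][n:2][c:8]12`. As drawn, from left to right, this step is an azide-tetrazole ring closure. The molecule on the left has a single ring of six atoms, N5 and five carbons, with the azido group hanging off it as an open chain. The molecule on the right has two fused rings. Its new ring has five atoms, four nitrogens and one carbon, in the sequence N5, N7, N1, N2, C8, and it shares the N5-C8 edge with the ring of six. The new bond is N5-N7, which joins the ring nitrogen to the end of the chain. No bond is lost in the drawing, and the two molecules are isomers. N5 has two neighbours on the left and three on the right, and N7 goes from one neighbour to two. C8-N2 gains double-bond character. The azido group is drawn with a formal plus on N1 and a formal minus on N7, and the molecule on the right is drawn with no formal charges.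

The comparison is of electronic energies in the gas phase; a reaction energy is the difference between the reactant and the product, each at its lowest located minimum; the two levels differ in how the energy is computed, not in the structures: the geometries are those of B3LYP-D3(BJ)/def2-SVP. This step's reaction energy reads -1.4 kcal/mol at M06-2X/def2-TZVP and -3.8 kcal/mol at ωB97M-V/def2-TZVP, a shift of -2.4 kcal/mol. Within the class, over 401 counted steps, the shift has a median of -2.4 kcal/mol, eight of ten from -2.9 kcal/mol to -2.2 kcal/mol; this step, one of those counted, lies inside that span. As to a further step of the class, the estimate of the reaction energy at ωB97M-V/def2-TZVP is the value at M06-2X/def2-TZVP less 2.4 kcal/mol, give or take 0.5 kcal/mol (how far that span reaches from its median); what the margin covers is the shift's spread among the counted steps, not the error of either level. Worked on this step, -1.4 kcal/mol less 2.4 kcal/mol makes -3.8 kcal/mol: the value at ωB97M-V/def2-TZVP, to the tenth.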